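The bond that turns in each of these drawings joins a carbonyl carbon to an amide nitrogen, and that nitrogen also holds a hydrogen and a ring carbon. The step, each time, is a rotation about the carbon-nitrogen bond in an N-aryl amide. We put three cases on the board and keep the same labels throughout. The origin of both geometries and energies is a neural network potential, OrbMol v2.

First comes `CO[C@H]1C(O[C@H]([C@@H]([C@@H]1O)O)Oc1cc2c(c(O)c1)c([c:2]([NH:3][C:4](=[O:5])C)co2)=[O:1])(C)C`, case A. Here C4 holds a methyl group and O5, and N3 sits on C2 of an oxygen-containing ring fused to a benzene ring. O1 is the carbonyl oxygen on the ring carbon beside C2, and the benzene ring carries a hydroxyl group and, through an ether oxygen, a sugar-like ring.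

Next is `c1cccc(-c2nc(n[c:8]([NH:9][C:11](=[O:7])[CH:10]3CCCC3)c2C#N)-c2ccccc2)c1`, case B. C11 holds O7 and C10 of a cyclopentane ring, and N9 sits on C8 of a pyrimidine ring with a cyano group on the carbon beside C8 and phenyl groups further round.

Then we draw `n1(c([c:19](c(C)cc1)[NH:18][C:15](=[O:17])[CH:13]1CCCCCC1)=[O:16])Cc1ccc(cc1)F`, case C. C15 holds O17 and C13 of a cycloheptane ring, and N18 sits on C19 of a pyridone ring. The carbonyl carbon bearing O16 stands on one flank of C19, a methyl-bearing carbon stands on the other, and a fluorobenzyl group sits on the ring nitrogen.

These molecules differ in more than the groups beside the axis. We follow each turn atom by atom, beginning with the chromone-type ring system.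

The side of O5 of case A is held by C2 at the start and by H3 at the end. At the saddle point C4-N3 of case A comes to 1.47 Å; it is 1.37 Å at the start and 1.38 Å at the end. At the saddle point H3···O1 of case A comes to 3.7 Å; it is 2.2 Å at the start and 3.3 Å at the end. C2-N3 of case A turns as well on the way.

We move on to the pyrimidine. C8 and H9 of case B trade places: C8 is on the side of O7 at the start, H9 at the end. C11-N9 of case B moves from 1.40 Å through 1.46 Å in the transition state to 1.40 Å. C8-N9 of case B turns as well on the way, and a turn about C11-C10 of case B comes with the motion.

The pyridone comes last. The side of O17 of case C is held by C19 at the start and by H18 at the end. C15-N18 of case C moves from 1.38 Å through 1.47 Å at the transition state to 1.38 Å. At the start the distance H18···O16 of case C is 2.3 Å, at the transition state 3.7 Å, at the end 3.3 Å. A turn about C19-N18 of case C comes with the motion, and the group joined through C15-C13 of case C turns as well.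

How do the barriers rank? The zero is the starting minimum, in gas-phase electronic energy. We write down a saddle point 20.5 kcal/mol above the start for case A and a barrier of 9.4 kcal/mol for case B. Beside them on the board we add a climb of 14.9 kcal/mol to the saddle point for case C. A single starting conformer stands behind each barrier. The step of case A ends 7.0 kcal/mol above its start, and the second minimum of case B sits 2.9 kcal/mol above the first. The potential stands in for ωB97M-V in def2-TZVPD. The step of case C ends 2.8 kcal/mol above its start. Each molecule has a single computed saddle point here, and others may exist. We line the barriers up on the board. From the lowest barrier to the highest the order is case B, case C, case A.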